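Start with what the drawings show. The first partner, `C=CC[N+:3](=[CH2:5])[O-:6]`, has a positively charged nitrogen N3 that carries three things: an allyl group, a double bond to the methylene carbon C5, and the negatively charged oxygen O6. The second partner, `FC(F)(F)[CH:4]=[CH2:8]`, is a terminal alkene. Its inner carbon C4 bears the trifluoromethyl group, and its outer carbon C8 is a plain methylene end. The allyl group on N3 has a double bond of its own, but that one appears unchanged in the product `C=CC[N:3]1[CH2:5][CH2:8][C@@H:4](C(F)(F)F)[O:6]1`.

The product is a ring of five atoms as drawn: N3, C5, C8, C4 and O6. Two bonds are new. C5-C8 forms between the two methylene carbons, and O6-C4 forms between the oxygen and the carbon that holds the trifluoromethyl group. Alongside them, C5-N3 drops to a single bond and C8-C4 drops to a single bond. The formal charges on N3 and O6 are gone in the product. At the saddle point the reacting atoms make a ring of five atoms, and the path studied is the endo one.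

That leaves several things the drawings cannot tell. How high is the climb? Where on the path does the transition state lie? How long are the two new bonds there, and what are their bond orders? Do the bond changes come in a single sweep or in separate phases?

Two conventions are needed to follow the path. On the energies: unless something else is named, an energy here is an electronic energy at B3LYP-D3(BJ)/def2-SVP in the gas phase, and a barrier is counted from the complex of the two partners. On the bonding: bond orders are Wiberg bond orders in the IAO basis.

Now walk from the reactant end. The thing to watch is the pair of gaps that have to close, the carbon-carbon one at the methylene ends and the oxygen-carbon one next to the trifluoromethyl group. On the way up, 27% into the stretch of the path in which the bonds change, the electronic energy at B3LYP-D3(BJ)/def2-SVP in the gas phase stands at 6.9 kcal/mol above the complex of the two partners; C5-C8 is 2.53 Å long (bond order 0.13), O6-C4 is 2.39 Å long (0.12).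

The next place to look is the top of the hill, with the same two gaps and the same two bond orders in view. There, 52% into that stretch the energy stands at 11.5 kcal/mol; C5-C8 is 2.14 Å long (bond order 0.42), O6-C4 is 2.15 Å long (0.32). As for the place of the saddle point, the transition state lies at 52% of the stretch of the path in which the bonds change. On the question of how the calculation classes it, judged by how far the bond changes have come, the transition state is early.

What about the two new bonds, each taken by itself? For the carbon-carbon bond, C5-C8 is half changed at 56% of the stretch of the path in which the bonds change. For the oxygen-carbon bond, O6-C4 is half changed at 65% of that stretch. On the shape of the whole event, along the path the bonds change in one stage.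

That leaves the height of the hill, the number a chemist asks for when planning a cycloaddition. The geometry's own method yields a barrier in electronic energy above the complex of the two partners at B3LYP-D3(BJ)/def2-SVP in the gas phase that comes to 11.5 kcal/mol. Re-evaluating the same structures with the second method yields a barrier in electronic energy above the complex of the two partners at ωB97M-V/def2-TZVP//B3LYP-D3(BJ)/def2-SVP in the gas phase that comes to 15.3 kcal/mol.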